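Student: When this ring gives up its carbon dioxide, how high is the barrier, and how far does that number differ from one level of theory to another?

Tutor: Begin with the bonds that have to be made and broken, and read them off the reaction as drawn, `O=[c:8]1[o:6][n:1][c:5](-[c:2]2ccc(-c3ccccc3Cl)nc2)[o:3]1>>O=[C:8]=[O:6].Clc1ccccc1-c1cc[c:2]([N:1]=[C:5]=[O:3])cn1`. C2-N1 forms, while C2-C5, N1-O6 and C8-O3 break. The left side is a five-membered ring of C8, O6, N1, C5 and O3, with a carbonyl oxygen on C8. C5 carries the pyridine ring through C2, and that pyridine ring carries a chlorophenyl group. On the right, C2 stands on N1, the atoms N1, C5 and O3 form a chain, and C8 and O6 have left as carbon dioxide. C5-O3 rises to a double bond, and O6-C8 rises to a double bond as well. As drawn, from left to right, this step is a loss of carbon dioxide from a dioxazolone to an isocyanate (the Lossen type).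

The structures of the saddle point and of the minima on both sides were optimised at B3LYP-D3(BJ)/def2-SVP, in gas phase. Every other level in this answer is a single point on those same structures. Two things stay open here. How high does the saddle point stand above the reactant? And what does going from the geometry's own level to another one do to that barrier?

What follows is electronic energy at B3LYP-D3(BJ)/def2-SVP in the gas phase wherever nothing else is named, with each barrier counted from the reactant at its lowest located minimum. Take the second question ahead of the first, with the shifts before the barriers. Set against B3LYP-D3(BJ)/def2-SVP, PBE0-D3(BJ)/def2-TZVP//B3LYP-D3(BJ)/def2-SVP raises the barrier, counted from the reactant at its lowest located minimum, by 4.7 kcal/mol, both in electronic energy in the gas phase. One functional further on, set against B3LYP-D3(BJ)/def2-SVP, ωB97M-V/def2-TZVP//B3LYP-D3(BJ)/def2-SVP raises the barrier, counted from the reactant at its lowest located minimum, by 2.8 kcal/mol, both in electronic energy in the gas phase. With the basis set kept and the functional changed, set against B3LYP-D3(BJ)/def2-SVP, ωB97X-D/def2-SVP//B3LYP-D3(BJ)/def2-SVP raises the barrier, counted from the reactant at its lowest located minimum, by 7.2 kcal/mol, both in electronic energy in the gas phase.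

Now the heights themselves, taking the functionals one after another. Keeping the structures of the saddle point and of the minima on both sides as B3LYP-D3(BJ)/def2-SVP gave them, the barrier in electronic energy above the reactant at its lowest located minimum in the gas phase is 42.2 kcal/mol at B3LYP-D3(BJ)/def2-SVP, 41.1 kcal/mol at B3LYP-D3(BJ)/6-31G(d), 46.9 kcal/mol at PBE0-D3(BJ)/def2-TZVP, 45.0 kcal/mol at ωB97M-V/def2-TZVP, 43.2 kcal/mol at ωB97X-D/6-311+G(d,p) and 49.4 kcal/mol at ωB97X-D/def2-SVP.

The other end of the path is a separate question. What energy lies between the reactant and carbon dioxide plus the isocyanate, each relaxed on its own? Start with the geometry's own level, which has a reaction energy in electronic energy between the separate, relaxed molecules of the two sides at B3LYP-D3(BJ)/def2-SVP in the gas phase that comes to -41.7 kcal/mol. Beside it stands a reaction energy in electronic energy between the separate, relaxed molecules of the two sides at B3LYP-D3(BJ)/6-31G(d)//B3LYP-D3(BJ)/def2-SVP in the gas phase that comes to -36.6 kcal/mol. For the next functional the calculation arrives at a reaction energy in electronic energy between the separate, relaxed molecules of the two sides at PBE0-D3(BJ)/def2-TZVP//B3LYP-D3(BJ)/def2-SVP in the gas phase that comes to -37.3 kcal/mol. The one after that has a reaction energy in electronic energy between the separate, relaxed molecules of the two sides at ωB97M-V/def2-TZVP//B3LYP-D3(BJ)/def2-SVP in the gas phase that comes to -38.4 kcal/mol. Two entries remain, a reaction energy in electronic energy between the separate, relaxed molecules of the two sides at ωB97X-D/6-311+G(d,p)//B3LYP-D3(BJ)/def2-SVP in the gas phase that comes to -44.9 kcal/mol and a reaction energy in electronic energy between the separate, relaxed molecules of the two sides at ωB97X-D/def2-SVP//B3LYP-D3(BJ)/def2-SVP in the gas phase that comes to -40.5 kcal/mol.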